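Bonds to make and break, read off the labels in `Br[C:4]#[N+:9][O-:6].CC(C)(C)/[CH:2]=[CH:3]/[N+](=O)[O-]>>CC(C)(C)[C@@H:2]1[C:4](Br)=[N:9][O:6][C@H:3]1[N+](=O)[O-]`: C4-C2 forms, O6-C3 forms, C4-N9 drops to a double bond, C2-C3 drops to a single bond, and no bond breaks outright.

The step drawn here, read from left to right, is a 1,3-dipolar cycloaddition of a nitrile oxide to an alkene.

Going through the partners one at a time, so I can redraw this from memory. The nitrile oxide is `[O-:6][N+:9]#[C:4]Br`, a short linear-drawn chain of three heavy atoms plus a bromine. C4 carries the bromine and is triple-bonded to N9. N9 carries a formal positive charge and is bonded to O6, which carries a formal negative charge. The alkene is `CC(C)(C)/[CH:2]=[CH:3]/[N+](=O)[O-]`, drawn trans. Its two reacting atoms are C2 and C3, joined by the double bond, and each has one hydrogen. C2 bears a tert-butyl group, so a carbon with three methyl groups sits right next to the reacting centre. C3 bears a nitro group, attached through the nitro nitrogen.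

Now the connections. C4, the bromine-bearing carbon of the nitrile oxide, bonds to C2, the carbon with the tert-butyl group. O6 bonds to C3, the carbon with the nitro group. The product is `CC(C)(C)[C@@H:2]1[C:4](Br)=[N:9][O:6][C@H:3]1[N+](=O)[O-]`, and its ring has five members, in the order C2, C4, N9, O6, C3, closing back onto C2. Reading around that ring: C4 keeps its bromine and has a double bond to N9, O6 links N9 to C3, and C3 now holds O6 and the nitro group on the same carbon. C2 holds the tert-butyl group and sits between C3 and C4. The formal charges on N9 and O6 are gone in the product, while the nitro group keeps its own as drawn. O6-N9 is drawn as a single bond on both sides, so the drawing says nothing about it. C2 and C3 are both drawn as stereocentres with a defined configuration.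

At the saddle point the reacting atoms C2, C3, C4, N9 and O6 form a ring of five atoms.

A bond's progress is the share made of its change in Wiberg bond order from end to end of the path; the energies, electronic, in the gas phase, at B3LYP-D3(BJ)/def2-SVP, count from the complex of the two partners.

14.8 kcal/mol is the barrier, -40.2 kcal/mol the reaction energy.

The saddle point has C4-C2 at 2.21 Å (bond order 0.30) and O6-C3 at 2.31 Å (bond order 0.20).

On the mean the two forming bonds have come 26% of their way at the saddle point; the 1,461 steps of its class computed alike show a median of 26%, eight of ten between 21% and 31%: this step lies inside that span.

Cut in two at their median reaction energy, -34.6 kcal/mol, these steps part so: the more downhill half has its saddle points at a median of 24%, the other half at 29%: in this class the bonds have come less far at the saddle points of the more downhill steps; this step is of the more downhill half.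

Over 87 classes computed alike the classes' saddle points lie at a median of 27% in the most downhill third of the classes, by their median reaction energies (-107.9 kcal/mol to -31.5 kcal/mol), of 39% in the middle third and of 51% in the third at the uphill end (-9.5 kcal/mol to +39.7 kcal/mol); this step's class, at -34.6 kcal/mol, stands in the first third; for related steps textbooks know this direction, the more downhill the earlier the saddle point, as the Hammond postulate.

A next step of this step's class has 5 points to allow for around the class's median: eight of ten or more of its steps keep within that; less far the more downhill that next step is. For steps of this kind the more reliable ωB97M-V/def2-TZVP puts the reaction energy about 10 kcal/mol lower than B3LYP-D3(BJ)/def2-SVP does, which would make it about -50 kcal/mol for this step. At ωB97M-V/def2-TZVP the median reaction energy for this step's class would be about -45 kcal/mol in place of -34.6 kcal/mol.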